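Start with what is on the page. The first partner, `CC(=O)c1ccc([C:2]#[N+:4][S-:3])cc1`, is a carbon-nitrogen-sulfur chain with C2 at one end, N4 in the middle and S3 at the other end. C2 carries a benzene ring with an acetyl group para to it, N4 has the formal positive charge and S3 the formal negative charge. The second partner, `C[C:5]#[C:6]Br`, is a small alkyne with two different ends: C5 bears a methyl group and C6 bears a bromine atom. Each end of the chain has to bond to one carbon of that triple bond. Either way the product holds a new five-membered ring with sulfur and nitrogen in it.

That gives a fork with two ways of lining the partners up. On the bromo-bearing carbon at sulfur path, C2-C5 forms and S3-C6 forms. The product is `CC(=O)c1ccc(-[c:2]2[n:4][s:3][c:6](Br)[c:5]2C)cc1`, with bromine on the ring carbon bonded to sulfur. On the bromo-bearing carbon at carbon path, C2-C6 forms and S3-C5 forms. The product is `CC(=O)c1ccc(-c2nsc(C)c2Br)cc1`, with bromine on the ring carbon next to the one carrying the aryl group. The bonds are of the same two kinds on each path, and the pairing is what differs.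

Which pairing should one pick from the drawing? The forecaster reasoned that soft sulfur would pair well with the soft carbon carrying bromine. It reasoned that C2 would then meet C5 and that C5 would offer an orbital coefficient enlarged by donation from bromine. It thought that the two new bonds would then develop more cooperatively. It also expected that bromine would sit more comfortably beside sulfur than beside the aryl-bearing C2. The forecaster expected that the bromo-bearing carbon at sulfur path would have the lower barrier. The forecaster thought that both substituents were small and that the electronic bias of bromine would be moderate. It expected that the gap between the paths would stay small.

Barriers are counted from the separated molecules; unless something else is named they are given in electronic energy, in the gas phase, at ωB97M-V/def2-TZVP//B3LYP-D3(BJ)/def2-SVP. The blind forecast that the bromo-bearing carbon at sulfur path would have the lower barrier does not hold: the barrier in electronic energy above the separated molecules at ωB97M-V/def2-TZVP//B3LYP-D3(BJ)/def2-SVP in the gas phase on the bromo-bearing carbon at carbon path, 12.5 kcal/mol, is lower than that on the bromo-bearing carbon at sulfur path, 14.4 kcal/mol. Turning to the size of the gap, the blind forecast of 2.0 kcal/mol for the gap by which the bromo-bearing carbon at sulfur path would lie below the other, both barriers taken in electronic energy above the separated molecules at ωB97M-V/def2-TZVP//B3LYP-D3(BJ)/def2-SVP in the gas phase, came out 3.9 kcal/mol too large. In the calculation, the bromo-bearing carbon at carbon path is favoured over the bromo-bearing carbon at sulfur path, of the paths computed. Put as one figure, the barrier in electronic energy above the separated molecules at ωB97M-V/def2-TZVP//B3LYP-D3(BJ)/def2-SVP in the gas phase of the bromo-bearing carbon at sulfur path lies 1.9 kcal/mol above that of the bromo-bearing carbon at carbon path.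

Now to the structures at the two saddle points. Bond orders are Wiberg bond orders in the IAO basis, at B3LYP-D3(BJ)/def2-SVP. How far have the new bonds come on each path?

Take the pairing with bromine at sulfur again: C2-C5 stands at 16% of its change in bond order at the transition state of the bromo-bearing carbon at sulfur path, and S3-C6 stands at 21% of its change in bond order. S3-C6 and C2-C5 are about equally far along at the transition state of the bromo-bearing carbon at sulfur path. The two forming bonds have made 18% of their change in bond order on average at the transition state of the bromo-bearing carbon at sulfur path. The same structure has a synchronicity of 0.87 at the transition state of the bromo-bearing carbon at sulfur path.

Now the pairing with bromine at carbon: C2-C6 stands at 17% of its change in bond order at the transition state of the bromo-bearing carbon at carbon path, and S3-C5 stands at 19% of its change in bond order. S3-C5 and C2-C6 are about equally far along at the transition state of the bromo-bearing carbon at carbon path. The two forming bonds have made 18% of their change in bond order on average at the transition state of the bromo-bearing carbon at carbon path. This structure has a synchronicity of 0.95 at the transition state of the bromo-bearing carbon at carbon path.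

Now the two saddle points side by side: the mean share of their change in bond order that the two forming bonds have made at the transition state of the bromo-bearing carbon at carbon path, 18%, and that at the transition state of the bromo-bearing carbon at sulfur path, 18%, are about the same. As for how evenly the two new bonds share the work, the synchronicity at the transition state of the bromo-bearing carbon at carbon path, 0.95, is larger than that at the transition state of the bromo-bearing carbon at sulfur path, 0.87. By this measure, the forecast that the two new bonds would develop more cooperatively on the bromo-bearing carbon at sulfur path does not hold. On the position of the saddle point along the way from partners to ring, the transition state is early in both paths.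

The finished rings come next: the reaction energy in electronic energy between the separate, relaxed molecules of the two sides at ωB97M-V/def2-TZVP//B3LYP-D3(BJ)/def2-SVP in the gas phase on the bromo-bearing carbon at carbon path, -89.8 kcal/mol, is lower than that on the bromo-bearing carbon at sulfur path, -88.2 kcal/mol. One further pair of barriers remains: the barrier in electronic energy above the separated molecules at B3LYP-D3(BJ)/def2-SVP in the gas phase on the bromo-bearing carbon at sulfur path, 11.2 kcal/mol, is higher than that on the bromo-bearing carbon at carbon path, 9.3 kcal/mol.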